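`Clc1ccc([N:3]=[N+:1]=[N-:4])cc1.C/[CH:8]=[CH:9]\OC(F)(F)F`

The bonds to make are N3-C8 and N4-C9, and the drawing holds them both: `Clc1ccc([N:3]=[N+:1]=[N-:4])cc1.C/[CH:8]=[CH:9]\OC(F)(F)F>>C[C@@H:8]1[N:3](c2ccc(Cl)cc2)[N:1]=[N:4][C@@H:9]1OC(F)(F)F`. As drawn, from left to right, this step is a 1,3-dipolar cycloaddition of an azide to an alkene. N3 is the azide nitrogen that carries the benzene ring with its chlorine para. N1 is the middle nitrogen with the formal plus charge, and N4 is the end nitrogen with the formal minus charge. On the other partner, C8 carries the methyl group and C9 carries the oxygen of the trifluoromethoxy group. I pair them off: N3 goes to C8, N4 goes to C9. I find no bond in the drawing that breaks outright. C8-C9 drops to a single bond, and N3-N1 drops to a single bond. The formal charges are gone in the product, where N3, N1, N4, C9 and C8 close up into a ring.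

I need a saddle point between these two ends. It was located at B3LYP-D3(BJ)/def2-SVP, together with the minima on both sides, and at the saddle point the reacting atoms form a ring of five atoms. Those structures stay fixed from here on. Every other level I look at is a single-point energy on them. My questions are plain. How high is the barrier at the level of the optimisation? What is the reaction energy there? What does each other level give for those two numbers, and how big is each shift against the reference?

Unless something else is named, barriers are counted from the complex of the two partners and given in electronic energy, in the gas phase, at B3LYP-D3(BJ)/def2-SVP. The step costs a barrier that comes to 23.9 kcal/mol above the complex of the two partners, in electronic energy at B3LYP-D3(BJ)/def2-SVP in the gas phase. Its balance is a reaction energy of -17.9 kcal/mol between the minima at the two ends of the path, in electronic energy at B3LYP-D3(BJ)/def2-SVP in the gas phase. That pair is my reference.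

Now the other levels in turn, by name. I begin with B3LYP/6-31G(d), whose name opens like that of the reference. On these structures the calculation gives a barrier that comes to 22.4 kcal/mol above the complex of the two partners, in electronic energy at B3LYP/6-31G(d)//B3LYP-D3(BJ)/def2-SVP in the gas phase. For the two ends it has a reaction energy of -19.8 kcal/mol between the minima at the two ends of the path, in electronic energy at B3LYP/6-31G(d)//B3LYP-D3(BJ)/def2-SVP in the gas phase. With B3LYP-D3(BJ)/def2-SVP as the reference, B3LYP/6-31G(d)//B3LYP-D3(BJ)/def2-SVP gives a barrier, counted from the complex of the two partners, that is 1.5 kcal/mol lower, in electronic energy in the gas phase.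

What does M06-2X/6-311+G(d,p) make of the same structures? Here the saddle point costs a barrier that comes to 27.9 kcal/mol above the complex of the two partners, in electronic energy at M06-2X/6-311+G(d,p)//B3LYP-D3(BJ)/def2-SVP in the gas phase. The ends of the path come with a reaction energy of -22.5 kcal/mol between the minima at the two ends of the path, in electronic energy at M06-2X/6-311+G(d,p)//B3LYP-D3(BJ)/def2-SVP in the gas phase. With B3LYP-D3(BJ)/def2-SVP as the reference, M06-2X/6-311+G(d,p)//B3LYP-D3(BJ)/def2-SVP gives a barrier, counted from the complex of the two partners, that is 4.0 kcal/mol higher, in electronic energy in the gas phase.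

One level remains, ωB97M-V/def2-TZVP. What does it give? The computed answer is a barrier that comes to 28.0 kcal/mol above the complex of the two partners, in electronic energy at ωB97M-V/def2-TZVP//B3LYP-D3(BJ)/def2-SVP in the gas phase. Beside it I write a reaction energy of -23.2 kcal/mol between the minima at the two ends of the path, in electronic energy at ωB97M-V/def2-TZVP//B3LYP-D3(BJ)/def2-SVP in the gas phase. With B3LYP-D3(BJ)/def2-SVP as the reference, ωB97M-V/def2-TZVP//B3LYP-D3(BJ)/def2-SVP gives a barrier, counted from the complex of the two partners, that is 4.1 kcal/mol higher, in electronic energy in the gas phase.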